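Notes to self, one saddle point. Bonds to make in `C/[CH:4]=[S+:3]/[O-:6].CC(=O)O[C:7]1=[CH:2]CCCC1>>CC(=O)O[C@@:7]12CCCC[C@@H:2]1[O:6][S:3][C@H:4]2C`: C4-C7 and O6-C2. C4-S3 is drawn double on the left and drops to a single bond, and C7-C2 drops to a single bond too. Reading the product side, C7, C2, O6, S3 and C4 make a ring of five atoms, and that ring shares its C7-C2 edge with the six-membered carbon ring. C7 keeps its acetoxy group, and C4 keeps its methyl group.

As drawn, from left to right, this step is a 1,3-dipolar cycloaddition of a sulfine (a thiocarbonyl oxide) to an alkene. The group on the reacting carbon of the ring sits under the dipole's middle atom, and the ring that holds the reacting double bond points away from that atom.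

How high is the climb to this saddle point? And what happens to that number when the kind of energy or the level is swapped while the structures stay put?

Convention for these notes: barriers are counted from the separated molecules; unless something else is named they are given in electronic energy, in the gas phase, at ωB97M-V/def2-TZVP//B3LYP-D3(BJ)/def2-SVP. The calculation gives a 20.2 kcal/mol barrier in electronic energy above the separated molecules at ωB97M-V/def2-TZVP//B3LYP-D3(BJ)/def2-SVP in the gas phase.

Now the kinds of energy, one at a time, for the same saddle point. With the zero-point term included, the step carries a 21.3 kcal/mol barrier in electronic energy with zero-point energy above the separated molecules at ωB97M-V/def2-TZVP//B3LYP-D3(BJ)/def2-SVP in the gas phase. Enthalpy comes next, with a 20.8 kcal/mol barrier in enthalpy above the separated molecules at ωB97M-V/def2-TZVP//B3LYP-D3(BJ)/def2-SVP in the gas phase. Back on the geometry's own level, going from electronic energy to electronic energy with zero-point energy at B3LYP-D3(BJ)/def2-SVP in the gas phase raises the barrier, counted from the separated molecules, by 1.1 kcal/mol. On that same level, going from electronic energy to enthalpy at B3LYP-D3(BJ)/def2-SVP in the gas phase moves the barrier, counted from the separated molecules, by 0.6 kcal/mol, which counts as about the same.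

The free energy of activation is the free-energy difference between the saddle point and the separated molecules in their chosen standard state, the quantity that enters a rate expression.

Here the calculation places a 34.6 kcal/mol barrier in free energy (harmonic, 1 atm) above the separated molecules at ωB97M-V/def2-TZVP//B3LYP-D3(BJ)/def2-SVP in the gas phase. Changing how the low modes are handled gives a 35.1 kcal/mol barrier in free energy (low modes after Grimme, 1 atm) above the separated molecules at ωB97M-V/def2-TZVP//B3LYP-D3(BJ)/def2-SVP in the gas phase. Keeping the harmonic treatment and changing the standard state gives a 32.8 kcal/mol barrier in free energy (harmonic, 1 M) above the separated molecules at ωB97M-V/def2-TZVP//B3LYP-D3(BJ)/def2-SVP in the gas phase. Changing both gives a 33.2 kcal/mol barrier in free energy (low modes after Grimme, 1 M) above the separated molecules at ωB97M-V/def2-TZVP//B3LYP-D3(BJ)/def2-SVP in the gas phase. For comparison on the geometry's own level, going from electronic energy to free energy (harmonic, 1 atm) at B3LYP-D3(BJ)/def2-SVP in the gas phase raises the barrier, counted from the separated molecules, by 14.4 kcal/mol. With the other standard state, going from electronic energy to free energy (harmonic, 1 M) at B3LYP-D3(BJ)/def2-SVP in the gas phase raises the barrier, counted from the separated molecules, by 12.6 kcal/mol.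

Next question: what do other levels make of the same structures? Keeping the structures of the saddle point and of the minima on both sides as B3LYP-D3(BJ)/def2-SVP gave them, the barrier in electronic energy above the separated molecules in the gas phase is 9.1 kcal/mol at B3LYP-D3(BJ)/def2-SVP, 17.9 kcal/mol at B3LYP-D3(BJ)/def2-TZVP, 9.1 kcal/mol at PBE0-D3(BJ)/def2-SVP, 16.4 kcal/mol at ωB97X-D/6-311+G(d,p) and 20.2 kcal/mol at ωB97M-V/def2-TZVP.

Now each one against the geometry's own level. Starting with the triple-zeta basis, going from B3LYP-D3(BJ)/def2-SVP to B3LYP-D3(BJ)/def2-TZVP//B3LYP-D3(BJ)/def2-SVP, in electronic energy in the gas phase, raises the barrier, counted from the separated molecules, by 8.8 kcal/mol. Then, for the other functional on the same basis, going from B3LYP-D3(BJ)/def2-SVP to PBE0-D3(BJ)/def2-SVP//B3LYP-D3(BJ)/def2-SVP, in electronic energy in the gas phase, moves the barrier, counted from the separated molecules, by 0.0 kcal/mol, which counts as about the same. Last, going from B3LYP-D3(BJ)/def2-SVP to ωB97X-D/6-311+G(d,p)//B3LYP-D3(BJ)/def2-SVP, in electronic energy in the gas phase, raises the barrier, counted from the separated molecules, by 7.3 kcal/mol.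

Where does the step lead? The path ends with a reaction energy of -34.4 kcal/mol in electronic energy between the minima at the two ends of the path at B3LYP-D3(BJ)/def2-SVP in the gas phase. It also shows a reaction energy of -29.9 kcal/mol in electronic energy between the minima at the two ends of the path at ωB97M-V/def2-TZVP//B3LYP-D3(BJ)/def2-SVP in the gas phase.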